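The bonds to be made and broken are named by the atom labels of the drawn reaction, `[H]/[N:8]=[CH:1]\O.C/[CH:5]=[CH:3]\N>>C[CH:5]1[NH:8][CH:1](O)[CH:3]1N`. A carbon-carbon bond forms, a carbon-nitrogen bond forms, a carbon-carbon double bond becomes a single bond and a carbon-nitrogen double bond becomes a single bond: this step and the other members of its class, steps that start from two molecules, taken from a public data set and computed anew, share this pattern of bonds. For the class it counts which bonds change and which of them share an atom, nothing else in the molecules; no member has more than 10 non-hydrogen atoms. One molecule holds a single carbon, C1, joined by a double bond to N8. C1 bears one hydrogen and a hydroxyl group, N8 bears one hydrogen, and as drawn the hydroxyl group and the hydrogen on N8 stand cis across that double bond. The other molecule is an enamine, a chain of three carbons with its double bond between C3 and C5. C3 bears one hydrogen and an amino group, C5 bears one hydrogen and a methyl group, and as drawn the amino and methyl groups stand cis across the double bond. Bond C3-C1 forms, joining the carbon with the amino group to the carbon with the hydroxyl group. Bond C5-N8 forms, joining the carbon with the methyl group to the nitrogen. In the same step C3-C5 drops to a single bond and C1-N8 drops to a single bond. The product is an azetidine, with a new saturated ring of four atoms: N8 is now bonded to both C1 and C5 and bears its hydrogen, while C1 and C5 each also bond to C3. The two barriers are taken from the separated molecules; one level serves throughout, B3LYP-D3(BJ)/def2-SVP, for geometries and harmonic frequencies too; free energies are for ideal gases at 1 atm each, 298.15 K; in this class two molecules meet at the saddle point. Zero-point energy, thermal enthalpy and entropy all change on the way up; the first two changes, and minus the temperature times the third, make the electronic barrier a free energy of activation. This step has an electronic barrier of 64.4 kcal/mol; in free energy it stands at 77.8 kcal/mol: a correction of +13.4 kcal/mol. Taken alone the entropy term amounts to +13.8 kcal/mol; joining two freely moving molecules into one unit at the saddle point trades translation and rotation for vibration. Four in five of 82 counted steps of the class show a correction from +12.1 kcal/mol to +14.4 kcal/mol, median +13.4 kcal/mol; this step's correction lies inside that range. An estimate for a further step of the class: its electronic barrier and 13.4 kcal/mol on top, give or take 1.3 kcal/mol; at least four counted steps in five bear that out. Here: 64.4 kcal/mol plus 13.4 kcal/mol makes 77.8 kcal/mol, against 77.8 kcal/mol computed: 0.0 kcal/mol apart, inside the margin.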